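As drawn in `O=[c:3]1[o:8][n:2][c:6](-[c:4]2ccc(-c3ccc(F)cc3)nc2)[o:1]1>>O=[C:3]=[O:8].Fc1ccc(-c2cc[c:4]([N:2]=[C:6]=[O:1])cn2)cc1`, the five-membered ring holds C6, which bears a pyridine ring at C4, and C3, which bears the exocyclic oxygen. N2 is bonded to C6 and O8, and O1 bridges C6 and C3. The pyridine ring also carries a fluorophenyl group. Across the reaction, C4-N2 forms, while C4-C6, N2-O8 and C3-O1 break. The step drawn here, read from left to right, is a loss of carbon dioxide from a dioxazolone to an isocyanate (the Lossen type).

The forecaster pictured C4 travelling with its electron pair onto N2 in one concerted motion. It reasoned that the weakness of the nitrogen-oxygen bond should help this migration. It judged that the pyridine ring would make the shift a little less willing than a plain phenyl group. The forecaster assumed that such a ring would stay intact at room temperature yet fall apart on moderate heating. On the energy of reaction, the forecaster argued that the two cumulated products would repay the cost of a weak nitrogen-oxygen bond and one carbon-carbon single bond. It expected the step to run downhill.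

What a barrier means here depends on a convention: energies are given in electronic energy at ωB97M-V/def2-TZVP//B3LYP-D3(BJ)/def2-SVP in the gas phase, unless something else is named, and a barrier is counted from the reactant at its lowest located minimum. For this saddle point the calculation arrives at a 44.6 kcal/mol barrier in electronic energy above the reactant at its lowest located minimum at ωB97M-V/def2-TZVP//B3LYP-D3(BJ)/def2-SVP in the gas phase. As for the climb, the blind forecast of 34.0 kcal/mol for the barrier in electronic energy above the reactant at its lowest located minimum at ωB97M-V/def2-TZVP//B3LYP-D3(BJ)/def2-SVP in the gas phase lies 10.6 kcal/mol under the calculated value.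

A second starting point lies at the end of the path itself. From there the calculation has a 44.4 kcal/mol barrier in electronic energy above the minimum at the reactant end of the path at ωB97M-V/def2-TZVP//B3LYP-D3(BJ)/def2-SVP in the gas phase.

The same structures can then be taken through other levels. Across these, on the geometries optimised at B3LYP-D3(BJ)/def2-SVP, the saddle point's and those of the minima on both sides, the barrier in electronic energy above the reactant at its lowest located minimum in the gas phase comes to 41.8 kcal/mol at B3LYP-D3(BJ)/def2-SVP, 49.4 kcal/mol at M06-2X/def2-TZVP, 49.0 kcal/mol at ωB97X-D/def2-SVP, 45.5 kcal/mol at ωB97X-D/def2-TZVP and 44.6 kcal/mol at ωB97M-V/def2-TZVP. The shifts against the level of the geometry come next. Set against B3LYP-D3(BJ)/def2-SVP, M06-2X/def2-TZVP//B3LYP-D3(BJ)/def2-SVP raises the barrier, counted from the reactant at its lowest located minimum, by 7.6 kcal/mol, both in electronic energy in the gas phase. Next, set against B3LYP-D3(BJ)/def2-SVP, ωB97X-D/def2-SVP//B3LYP-D3(BJ)/def2-SVP raises the barrier, counted from the reactant at its lowest located minimum, by 7.2 kcal/mol, both in electronic energy in the gas phase. Then, set against B3LYP-D3(BJ)/def2-SVP, ωB97X-D/def2-TZVP//B3LYP-D3(BJ)/def2-SVP raises the barrier, counted from the reactant at its lowest located minimum, by 3.7 kcal/mol, both in electronic energy in the gas phase.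

Solvent comes last in this comparison, with two continuum treatments for each of two solvents. Going from the gas phase to a conductor-like polarizable continuum model of acetonitrile at B3LYP-D3(BJ)/def2-SVP, in electronic energy, moves the barrier, counted from the reactant at its lowest located minimum, by 0.5 kcal/mol, which counts as about the same, and going from the gas phase to the SMD (solvation model based on density) continuum model of acetonitrile at B3LYP-D3(BJ)/def2-SVP, in electronic energy, moves the barrier, counted from the reactant at its lowest located minimum, by 0.6 kcal/mol, which counts as about the same. Going from the gas phase to a conductor-like polarizable continuum model of toluene at B3LYP-D3(BJ)/def2-SVP, in electronic energy, moves the barrier, counted from the reactant at its lowest located minimum, by 0.2 kcal/mol, which counts as about the same, and going from the gas phase to the SMD (solvation model based on density) continuum model of toluene at B3LYP-D3(BJ)/def2-SVP, in electronic energy, moves the barrier, counted from the reactant at its lowest located minimum, by 0.2 kcal/mol, which counts as about the same.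

There remains the place where the step leads. The path ends at a reaction energy of -41.2 kcal/mol in electronic energy between the minima at the two ends of the path at ωB97M-V/def2-TZVP//B3LYP-D3(BJ)/def2-SVP in the gas phase. The geometry's own level gives a reaction energy of -46.1 kcal/mol in electronic energy between the minima at the two ends of the path at B3LYP-D3(BJ)/def2-SVP in the gas phase. The separated species stand at a reaction energy of -38.1 kcal/mol in electronic energy between the separate, relaxed molecules of the two sides at ωB97M-V/def2-TZVP//B3LYP-D3(BJ)/def2-SVP in the gas phase. The blind forecast of -68.0 kcal/mol for the reaction energy in electronic energy between the separate, relaxed molecules of the two sides at ωB97M-V/def2-TZVP//B3LYP-D3(BJ)/def2-SVP in the gas phase lies 29.9 kcal/mol under the calculated value.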